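The ring of `CC(=O)[c:5]1nc[cH:6][n:3][n:9]1` has six members, three of them nitrogen. An acetyl group sits on C5, whose ring neighbours are N9 and the third ring nitrogen. C6 carries hydrogen and is bonded to N3, and N3 is bonded to N9. In the partner `[CH:7]#[C:8]Cc1ccccn1`, C7 is the terminal alkyne carbon and carries hydrogen, while C8 carries a methylene group that links it to a pyridine ring, at the carbon next to the ring nitrogen. The reaction as drawn is `CC(=O)[c:5]1nc[cH:6][n:3][n:9]1.c1ccc(C[C:8]#[CH:7])nc1>>CC(=O)[c:5]1nc[cH:6][cH:7][c:8]1Cc1ccccn1.[N:3]#[N:9]`. The new bonds are C5-C8 and C6-C7; C5-N9 and N3-C6 break, and N3 and N9 leave as dinitrogen.

The step drawn here, read from left to right, is a Diels-Alder reaction of a triazine or pyridazine with an alkyne in which dinitrogen leaves in the same kinetic step. From the saddle point the path followed at this level leads down to the aromatic ring and dinitrogen; at the bicyclic adduct's geometry, far below the saddle point, it crosses a nearly flat shelf, falling only a little, without stopping at a minimum: on this path cycloaddition and loss of dinitrogen are one step.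

How high is the saddle point of this step, in which kind of energy, and counted from where? The level is ωB97M-V/def2-TZVP//B3LYP-D3(BJ)/def2-SVP in the gas phase, the energies are given in electronic energy and a barrier is counted from the separated molecules, unless something else is named. For this step the calculation arrives at a barrier of 23.2 kcal/mol in electronic energy above the separated molecules at ωB97M-V/def2-TZVP//B3LYP-D3(BJ)/def2-SVP in the gas phase.

Zero-point energy is the vibrational energy that a molecule keeps even in its lowest vibrational state. With that term included, the step has a barrier of 24.1 kcal/mol in electronic energy with zero-point energy above the separated molecules at ωB97M-V/def2-TZVP//B3LYP-D3(BJ)/def2-SVP in the gas phase. Enthalpy gives a barrier of 23.5 kcal/mol in enthalpy above the separated molecules at ωB97M-V/def2-TZVP//B3LYP-D3(BJ)/def2-SVP in the gas phase. Free energy comes next, with a barrier of 37.8 kcal/mol in free energy (harmonic, 1 atm) above the separated molecules at ωB97M-V/def2-TZVP//B3LYP-D3(BJ)/def2-SVP in the gas phase. A different treatment of the low modes leads to a barrier of 38.6 kcal/mol in free energy (low modes after Grimme, 1 atm) above the separated molecules at ωB97M-V/def2-TZVP//B3LYP-D3(BJ)/def2-SVP in the gas phase. On the other standard state, the harmonic treatment yields a barrier of 35.9 kcal/mol in free energy (harmonic, 1 M) above the separated molecules at ωB97M-V/def2-TZVP//B3LYP-D3(BJ)/def2-SVP in the gas phase. The treatment after Grimme, on that same standard state, yields a barrier of 36.7 kcal/mol in free energy (low modes after Grimme, 1 M) above the separated molecules at ωB97M-V/def2-TZVP//B3LYP-D3(BJ)/def2-SVP in the gas phase.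

All of these count from the separated molecules. What of the complex that the two partners form, the minimum at the reactant end of the path? Counted from it, the step has a barrier of 31.5 kcal/mol in electronic energy above the complex of the two partners at ωB97M-V/def2-TZVP//B3LYP-D3(BJ)/def2-SVP in the gas phase. In free energy, the same zero carries a barrier of 33.4 kcal/mol in free energy (low modes after Grimme, 1 atm) above the complex of the two partners at ωB97M-V/def2-TZVP//B3LYP-D3(BJ)/def2-SVP in the gas phase. As for the gap between the two zeros, counted from the complex of the two partners the barrier in electronic energy at B3LYP-D3(BJ)/def2-SVP in the gas phase is 12.0 kcal/mol higher than counted from the separated molecules. Keep basis-set superposition in mind: with a double-zeta basis, partners that sit close use each other's basis functions, so the complex and the saddle point both come out a few kcal/mol too low relative to the separated molecules.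

Where does the step lead? The step shows a reaction energy that comes to -95.9 kcal/mol in electronic energy between the minima at the two ends of the path at B3LYP-D3(BJ)/def2-SVP in the gas phase. It also shows a reaction energy that comes to -98.7 kcal/mol in electronic energy between the minima at the two ends of the path at ωB97M-V/def2-TZVP//B3LYP-D3(BJ)/def2-SVP in the gas phase.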